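Study note to self, starting from the drawing: `c1ccc([C:1](=[O:4])[N-:5][N+:6]#[C:9]c2cccnc2)cc1>>c1ccc(-[c:1]2[o:4][c:9](-c3cccnc3)[n:6][n:5]2)cc1`.

The groups come straight off the structure. C1 carries a phenyl ring and is double-bonded to the oxygen O4. Its third neighbour is N5, which bears the formal negative charge. N5 is bound to N6, which bears the formal positive charge, and N6 is triple-bonded to C9. C9 carries a pyridine ring, attached through the ring carbon meta to the ring nitrogen. The reactant is a single open-chain molecule, neutral overall, and the five atoms O4, C1, N5, N6 and C9 lie in a row along that chain, with O4 at one end and C9 at the other.

The one bond that forms is C9-O4, which joins the two ends of the row, and no bond breaks. In the same step, C1-O4 drops to a single bond, N5-C1 rises to a double bond, and C9-N6 drops to a double bond. The formal charges on N5 and N6 are gone in the drawing of the product.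

What is new in the product is a five-membered ring made of one oxygen, two nitrogens and two carbons. C9 now bears the oxygen next to its pyridine ring.

The numbers of 36 reactions of our own computing, each, as drawn, a ring closure of an N-acyl nitrile imine to a 1,3,4-oxadiazole, stand together on a card (a summary in numbers, counted over reactions of one class) of this reaction's class; all of them start from a nitrile imine with a carbon-bound group on the nitrile carbon and an acyl, methoxycarbonyl, dimethylcarbamoyl or (methylthio)carbonyl group on the end nitrogen. The level is ωB97M-V/def2-TZVP//B3LYP-D3(BJ)/def2-SVP in the gas phase, the energies are electronic, and a barrier counts from the minimum at the reactant end of the path. 5.1 kcal/mol is the card's median barrier, and 4.8 kcal/mol to 5.7 kcal/mol holds eight of ten of its barriers. The card's test on itself: each member is left out in turn and given the median of the others; the mean absolute error is 0.4 kcal/mol, and 100% of the estimates lie within two kcal/mol. Left out in its turn, this reaction is given 5.1 kcal/mol. Computed, this reaction's barrier comes to 4.9 kcal/mol. The range of eight in ten of the card's barriers has this one at its lower edge, within 0.1 kcal/mol of that end. 0.2 kcal/mol too high: so the estimate came out, a miss smaller than the card's mean error of 0.4 kcal/mol. At the saddle point, for C9-O4 the card's middle eight tenths run from 2.28 Å to 2.31 Å, the card's estimate is 2.30 Å, the calculated length 2.31 Å.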